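`[CH2:3]=[S+:9][O-:2].C[C:7](C)=[CH:6]C(F)(F)F`

Two methyl groups stand on C7 of the alkene, and a trifluoromethyl group and one hydrogen stand on C6, in the reaction `[CH2:3]=[S+:9][O-:2].C[C:7](C)=[CH:6]C(F)(F)F>>C[C:7]1(C)[O:2][S:9][CH2:3][C@@H:6]1C(F)(F)F`. The step drawn here, read from left to right, is a 1,3-dipolar cycloaddition of a sulfine (a thiocarbonyl oxide) to an alkene. The sulfine `[CH2:3]=[S+:9][O-:2]` is a chain of three atoms: a methylene end, C3, is doubly bonded to S9, which bears a formal positive charge, and S9 is joined to a terminal O2, which bears a formal negative charge. The alkene `C[C:7](C)=[CH:6]C(F)(F)F` brings the double bond between C6 and C7. Two new bonds are drawn. C3-C6 forms between the methylene end and the carbon with the trifluoromethyl group, and O2-C7 forms between the terminal oxygen and the carbon with the two methyl groups. C3-S9 drops to a single bond, and C6-C7 drops to a single bond. The product `C[C:7]1(C)[O:2][S:9][CH2:3][C@@H:6]1C(F)(F)F` carries no formal charge, and its ring runs through C7, O2, S9, C3 and C6. In this ring, C6 is a stereocentre as drawn. A solvent model enters by single points alone, on the geometries optimised in the gas phase; the zero of every barrier is the separated molecules; all barriers rest on electronic energies from B3LYP-D3(BJ)/def2-SVP. This step's barrier is 5.9 kcal/mol in the gas phase and 7.4 kcal/mol in a conductor-like polarizable continuum model of toluene; that makes a shift of +1.5 kcal/mol. Across the 492 steps counted in this class, the median shift of the barrier is +1.3 kcal/mol; eight of ten lie between +0.7 kcal/mol and +1.9 kcal/mol; this step, itself counted, lies within that span. As for a further step of this class, the barrier in the gas phase plus 1.3 kcal/mol serves as the estimate of the one in the conductor-like model of toluene; that estimate has a margin of 0.6 kcal/mol (so far does the span reach from its median); what the margin covers is the shift's spread among the counted steps, not a model's error. Taking this step as the case, 5.9 kcal/mol plus 1.3 kcal/mol is 7.2 kcal/mol; in the conductor-like model of toluene the calculation finds 7.4 kcal/mol; the gap, 0.2 kcal/mol, lies inside the margin; had nothing been added, 1.5 kcal/mol would lie between the two. Oxidised sulfur needs a larger basis than def2-SVP. This step's gas-phase barrier is better taken from ωB97M-V/def2-TZVP, which on the same geometries gives 17.3 kcal/mol.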